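The 4-(trifluoromethyl)phenyl member: `FC(F)(F)c1ccc(/[CH:5]=[CH:8]/[CH2:6][SiH3:9])cc1>>FC(F)(F)c1ccc([C@@H:5]([CH:8]=[CH2:6])[SiH3:9])cc1`. The trifluoroacetyl member: `O=C(C(F)(F)F)/[CH:5]=[CH:8]/[CH2:6][SiH3:9]>>O=C(C(F)(F)F)[C@@H:5]([CH:8]=[CH2:6])[SiH3:9]`. As drawn, from left to right, either reaction is a 1,3-silyl shift of an allylsilane.

Both reactants carry a three-carbon allyl chain: a silyl group, with its silicon atom Si9, sits on the methylene carbon C6, C6 is bonded to C8, and C8 is double-bonded to C5. In both reactions Si9-C5 forms and Si9-C6 breaks, while C6-C8 rises to a double bond and C8-C5 drops to a single bond. The one group that is changed stands on C5, the atom at which the new bond to silicon forms. In the 4-(trifluoromethyl)phenyl member, C5 carries a benzene ring, joined through one ring carbon, with a trifluoromethyl group on the ring carbon opposite. In the trifluoroacetyl member, C5 carries a carbonyl carbon, which holds the oxygen and a trifluoromethyl group. In each product, C5 is a saturated carbon bearing one hydrogen, the silyl group, the varied group and a vinyl group, in which C8 is double-bonded to the terminal methylene carbon C6.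

No structure is optimised anew in the solvent model: the geometries are the gas-phase ones; gaps of 1.0 kcal/mol or less are left uncalled; every barrier below is an electronic energy at B3LYP-D3(BJ)/def2-SVP; either member's barrier starts from the reactant at its lowest located minimum. In the gas phase the barrier is 47.5 kcal/mol for the 4-(trifluoromethyl)phenyl member and 40.9 kcal/mol for the trifluoroacetyl member; the gap is 6.6 kcal/mol, and the lower barrier is the trifluoroacetyl member's. For the 4-(trifluoromethyl)phenyl member the barrier in a conductor-like polarizable continuum model of acetonitrile is 46.4 kcal/mol, for the trifluoroacetyl member it is 39.0 kcal/mol: the two lie 7.4 kcal/mol apart, and the trifluoroacetyl member has the lower barrier. The change from the gas phase to the conductor-like model of acetonitrile moves the 4-(trifluoromethyl)phenyl member's barrier by -1.1 kcal/mol and the trifluoroacetyl member's by -1.9 kcal/mol; the gap between the two, counted as the trifluoroacetyl member's barrier less the 4-(trifluoromethyl)phenyl member's, changes from -6.6 kcal/mol to -7.4 kcal/mol, by 0.8 kcal/mol. Among 245 counted pairs that 186 reactions of the class form, the median size of a barrier's move is 1.1 kcal/mol, that of a gap's move 0.3 kcal/mol; 0.9 kcal/mol or less is the move of eight gaps in ten; the order that is called in the gas phase, in 158 pairs, stands in the conductor-like model of acetonitrile in 152, is turned round in none and is too close to call in 6; the count takes in this pair too. As for a further pair of this class, what the gap is in the gas phase serves as the estimate in the conductor-like model of acetonitrile, and eight of ten stay within 0.9 kcal/mol of that; the barriers themselves move at least twice as far: 1.1 kcal/mol in the median against 0.3 kcal/mol; the 0.9 kcal/mol comes from the spread of the gaps' moves and says nothing of the error of the continuum model. Here the gap moves by 0.8 kcal/mol, which is within the allowance of 0.9 kcal/mol; and the order stands: the lower barrier is the trifluoroacetyl member's in the gas phase and in the conductor-like model of acetonitrile.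

How often such an estimate holds was counted on some computed cases of the class; for further cases it may hold less often.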